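At the reactant end of the path, before any bond has started to change, two molecules stand side by side: the amine borane `[BH3-:9][NH3+:7]` and the ketone `CC(C)[C:3](C1CC1)=[O:5]`. The step as drawn is `[BH3-:9][NH3+:7].CC(C)[C:3](C1CC1)=[O:5]>>[BH2:9][NH2:7].CC(C)[C@@H:3](C1CC1)[OH:5]`. The step drawn here, read from left to right, is a transfer of two hydrogens from an amine borane to a carbonyl group.

The amine borane is a single boron-nitrogen unit. B9 is bonded to N7; B9 carries three hydrogens and a formal negative charge, and N7 carries three hydrogens and a formal positive charge. H9 is one of the three hydrogens on B9, and H7 is one of the three on N7. The two other hydrogens on each of these atoms stay in place as drawn.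

The ketone has its carbonyl group at C3 and O5, joined by a double bond. O5 is terminal, with C3 as its one neighbour. C3 bears no hydrogen, and its other two neighbours are both carbon atoms: the central carbon of an isopropyl group and a ring carbon of a cyclopropyl group. The central carbon of the isopropyl group carries two methyl groups and one hydrogen. The cyclopropyl group is a three-membered ring of carbon atoms, attached through one of its ring carbons.

Two bonds form and two break. H7-O5 forms and H7-N7 breaks: H7 passes from N7 to O5. H9-C3 forms and B9-H9 breaks: H9 passes from B9 to C3. C3-O5 drops to a single bond. Both hydrogens thus leave the boron-nitrogen unit in the same step, and both arrive on the carbonyl group, one at each of its atoms.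

The products are the aminoborane `[BH2:9][NH2:7]` and the secondary alcohol `CC(C)[C@H:3]([OH:5])C1CC1`. In the aminoborane, B9 and N7 are still bonded to each other, each carries two hydrogens, and neither bears a formal charge. In the alcohol, C3 carries the former H9, the hydroxyl group of O5 and the former H7, the isopropyl group and the cyclopropyl group. These are four different groups, so C3 is a stereocentre, drawn here with one configuration.

Counted from the complex of the two partners, the energies are electronic, at B3LYP-D3(BJ)/def2-SVP in the gas phase; how far a bond has come is measured by the share made of its change in Wiberg bond order from end to end of the path. 14.1 kcal/mol up to the saddle point, -7.9 kcal/mol from end to end of the path. The saddle point in numbers: H7-O5 1.31 Å (bond order 0.33), H9-C3 1.39 Å (bond order 0.41), H7-N7 1.18 Å (bond order 0.56) and B9-H9 1.37 Å (bond order 0.52). At the saddle point the four forming and breaking bonds have come 40% of their way on the mean; its class, 235 steps computed alike, has a median of 38%, with eight of ten from 34% to 40%: this step lies at the upper edge of that span, within a point of its end. Up to a reaction energy of -17.5 kcal/mol, their median, these steps make up the more downhill half, with saddle points at a median of 36%; the other half at 39%: in this class the bonds have come less far at the saddle points of the more downhill steps; this step is of the less downhill half. Its class beside two others computed alike, in the order of their median reaction energies; each gives that median and the median of how far the bonds have come at the saddle points: 258 steps of the kind a 1,3-dipolar cycloaddition of a nitrone to an alkyne: -43.2 kcal/mol, 31%; this step's own class, 235 steps: -17.5 kcal/mol, 38%; 59 steps of the kind a loss of dinitrogen from a diazirine to a carbene: +3.0 kcal/mol, 39%. A next step of this step's class has 4 points to allow for around the class's median: eight of ten or more of its steps keep within that; less far the more downhill that next step is. At the more reliable ωB97M-V/def2-TZVP the median reaction energy for the loss of dinitrogen from a diazirine to a carbene would be about -2 kcal/mol in place of +3.0 kcal/mol, so over half of the steps counted for it are downhill, not uphill.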